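The bonds that have to change in `COC[C@:3]1([Cl:6])[N:1]=[N:7]1>>COC[C:3][Cl:6].[N:1]#[N:7]` are C3-N1 and C3-N7, which break, and N1-N7, which rises to a triple bond. As drawn, from left to right, this step is a loss of dinitrogen from a diazirine to a carbene.

The reactant `COC[C:3]1([Cl:6])[N:1]=[N:7]1` holds a three-membered ring of C3, N1 and N7. Inside that ring C3 is joined to each nitrogen by a single bond, and N1 and N7 are joined to each other by a double bond. C3 is the one ring atom that bears substituents: it carries Cl6 directly, and it carries a methoxymethyl group through that group's methylene carbon. C3 therefore has four neighbours as drawn: N1, N7, Cl6 and the methylene carbon. Each nitrogen has two neighbours, C3 and the other nitrogen, and bears no substituent.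

Read across the arrow, one molecule becomes two. One product is dinitrogen `[N:1]#[N:7]`, which contains N1 and N7 and nothing else. The other is the carbene `COC[C:3][Cl:6]`, in which C3 has two neighbours, Cl6 and the methylene carbon. The two products share out all the atoms of the reactant: the carbene has the carbons, the hydrogens, the oxygen and the chlorine, and dinitrogen has the two nitrogens. All three structures are drawn with no formal charges.

Both bonds that break end at C3, and the two nitrogens depart as one unit, bonded to each other in the reactant and in the product. The drawn structures count two bonds broken and none made. C3-Cl6 is drawn as a single bond on both sides of the arrow, and the chlorine sits on C3 in the reactant and in the carbene. The methoxymethyl group is drawn alike on both sides: its oxygen is attached to the methylene carbon and to a methyl group, with the methylene carbon between that oxygen and C3. The groups at the reacting atoms are thus a chlorine atom and a methylene carbon on C3, with the ether oxygen on the next atom out along the chain.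

At B3LYP-D3(BJ)/def2-SVP in the gas phase: electronic energies, counted from the minimum at the reactant end of the path; a bond's progress is the share made of its change in Wiberg bond order between the path's two ends. The step has a barrier of 32.9 kcal/mol and a reaction energy of +10.7 kcal/mol. At the saddle point C3-N1 measures 1.77 Å (bond order 0.63) and C3-N7 measures 2.07 Å (bond order 0.49). The 54 steps of its class, computed alike, have a median of 37% for how far the two breaking bonds have come at the saddle point, and eight of ten lie between 31% and 42%; here it is 42% on the mean: this step lies at the upper edge of that span, within a point of its end. Cut in two at their median reaction energy, +2.2 kcal/mol, these steps part so: the half with the lower reaction energies has its saddle points at a median of 35%, the other half at 41%: in this class the bonds have come less far at the saddle points of the steps with the lower reaction energies; this step is of the half with the higher reaction energies. Its class beside two others computed alike, in the order of their median reaction energies; each gives that median and the median of how far the bonds have come at the saddle points: a 1,3-dipolar cycloaddition of an azomethine ylide to an alkyne, 126 steps: -67.5 kcal/mol, 21%; a 1,3-dipolar cycloaddition of a diazo compound to an alkene, 675 steps: -23.3 kcal/mol, 34%; this step's class, 54 steps: +2.2 kcal/mol, 37%. On a next step of this step's class allow for 6 points to either side of the class's median: eight of ten or more of its steps lie within that; less far the lower that next step's reaction energy. At the more reliable ωB97M-V/def2-TZVP the median reaction energy for this step's class would be about -3 kcal/mol in place of +2.2 kcal/mol, so over half of the steps counted for it are downhill, not uphill. At ωB97M-V/def2-TZVP the median reaction energy for the 1,3-dipolar cycloaddition of a diazo compound to an alkene would be about -31 kcal/mol in place of -23.3 kcal/mol.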